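Start with the groups on and next to the reacting atoms in this drawing: `C[C:6]#[N+:4][C-:1](c1c(F)c(F)c(F)c(F)c1F)[CH:7]=[CH2:5]>>C[C:6]1=[N:4][C:1](c2c(F)c(F)c(F)c(F)c2F)=[CH:7][CH2:5]1`.

The step drawn here, read from left to right, is a 1,5-electrocyclisation of a C-vinyl nitrile ylide.

At one end of the reacting chain, C6 carries a methyl group and is joined to N4 by a triple bond. N4 bears a formal plus charge and links C6 to C1. C1 bears a formal minus charge, so the two opposite charges stand on neighbouring atoms. C1 also holds two carbon groups: a pentafluorophenyl ring, with fluorine on all five free ring positions, and a vinyl group. In that vinyl group, C7 has one hydrogen and is joined by a double bond to C5, the methylene end of the chain, which has two hydrogens. The chain C6, N4, C1, C7, C5 therefore has a methyl-bearing carbon at one end and an unsubstituted methylene at the other.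

C6-C5 forms and joins these two ends. As drawn, C6-N4 goes from a triple bond to a double bond, C7-C5 drops to a single bond, and C1-C7 rises to a double bond. The product is a neutral five-membered ring of four carbons and one nitrogen, and C5 is now a ring methylene.

In this class one molecule passes through the saddle point; level, geometries and harmonic frequencies: B3LYP-D3(BJ)/def2-SVP, gas phase; both barriers count from the reactant at its lowest located minimum. The zero-point energy is the vibrational energy left at absolute zero; the saddle point's share less the starting point's is added to the electronic barrier. This step's barrier goes from 11.4 kcal/mol in electronic energy to 10.9 kcal/mol with zero-point energy: by -0.5 kcal/mol. Among 73 steps of this class the correction runs from -0.6 kcal/mol to -0.3 kcal/mol in four cases of five, with -0.5 kcal/mol as its median; the step told here lies inside that range. With only the electronic barrier of a further step in hand: take off 0.5 kcal/mol, keep 0.2 kcal/mol as margin; at least four of five counted steps lay inside. Checked on this step itself: 10.9 kcal/mol from the rule, 10.9 kcal/mol from the calculation, a distance of 0.0 kcal/mol, inside the margin.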